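`Fc1c(F)c(F)c([C:2]([O:7][CH2:8][C:4]#[CH:9])=[CH2:6])c(F)c1F`

The bond to make is C6-C9 and the bond to break is O7-C8, in `Fc1c(F)c(F)c([C:2]([O:7][CH2:8][C:4]#[CH:9])=[CH2:6])c(F)c1F>>Fc1c(F)c(F)c([C:2](=[O:7])[CH2:6][CH:9]=[C:4]=[CH2:8])c(F)c1F`. The step drawn here, read from left to right, is a propargyl Claisen-type [3,3]-sigmatropic rearrangement to an allene.

On the left stands an enol ether with a propargyl group on its oxygen. C2 is the enol carbon: it carries a benzene ring with five fluorines, a double bond to the methylene carbon C6, and a single bond to O7. O7 is bonded in turn to C8, a methylene carbon, and C8 is joined to C4. C4 has no hydrogen and is triply bonded to C9, the alkyne end, which carries one hydrogen. Read along the chain, C6, C2, O7, C8, C4 and C9 make six atoms in a row, with C6 and C9 at its two ends.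

On the right stands an aryl ketone whose side chain ends in an allene. C2 is now the carbonyl carbon, with O7 as its oxygen, and O7 has no other partner. C6 is now a methylene carbon between C2 and C9. C4 is the central carbon of the allene, and C8 is its methylene end.

The new C6-C9 bond joins a carbon with two hydrogens to a carbon with one. O7-C8 is lost. C2-O7 rises to a double bond, and C6-C2 drops to a single bond. C8-C4 rises to a double bond, and C4-C9 drops from a triple bond to a double bond.

Electronic energies in the gas phase are used throughout; by reaction energy is meant the difference between the reactant and the product, each at its lowest located minimum; both levels are run on one set of geometries, from B3LYP-D3(BJ)/def2-SVP. At M06-2X/def2-TZVP this step's reaction energy is -20.4 kcal/mol; at ωB97M-V/def2-TZVP it is -23.6 kcal/mol; the shift is -3.2 kcal/mol. In this class, with 197 steps counted, the shift has its median at -3.1 kcal/mol; -3.8 kcal/mol to -2.7 kcal/mol holds eight of ten; among those counted, this step lies inside that span. With a further step of this class in hand, the class's rule gives that step's reaction energy at ωB97M-V/def2-TZVP as the one at M06-2X/def2-TZVP less 3.1 kcal/mol, with a margin of 0.7 kcal/mol (how far that span reaches from its median); it is the shift's spread that the margin measures: how near either level comes to the true value is another matter. For this step the rule yields -20.4 kcal/mol less 3.1 kcal/mol, that is -23.5 kcal/mol; at ωB97M-V/def2-TZVP the calculation gives -23.6 kcal/mol; the difference, 0.1 kcal/mol, is inside the margin.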